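`CS[C:5]1=[CH:1][C@H:9]2[C:3](C(F)(F)F)=[CH:8][C@@H:7]1[C:4](=O)[O:2]2>>O=[C:4]=[O:2].CS[c:5]1[cH:7][cH:8][c:3](C(F)(F)F)[cH:9][cH:1]1`

`O=[N+]([O-])c1ccc([C:5]2=[CH:1][C@@H:9]3[C:3](C(F)(F)F)=[CH:8][C@H:7]2[C:4](=O)[O:2]3)cc1>>O=[C:4]=[O:2].O=[N+]([O-])c1ccc(-[c:5]2[cH:7][cH:8][c:3](C(F)(F)F)[cH:9][cH:1]2)cc1`

One class holds both reactions shown: taken from left to right as drawn, either one is a retro-Diels-Alder loss of carbon dioxide from the bicyclic adduct of a 2-pyrone and an alkyne.

The single change between the two reactions is the group on C5: the methylthio member has a methylthio group there, bound through sulfur, and the 4-nitrophenyl member has a 4-nitrophenyl group, bound through a ring carbon. On the left-hand side of each reaction stands one bicyclic molecule, a six-membered carbon ring of C5, C1, C9, C3, C8 and C7 in which C7 and C9 are bridged by a lactone unit of C4 and O2. On the right-hand side stand two molecules: carbon dioxide, which holds C4 and O2, and a benzene ring made of the six ring carbons. In both reactions C7-C4 and C9-O2 break, and the bridge is gone. O2-C4 rises to a double bond. C7-C8, C7-C5, C3-C9 and C9-C1, drawn single on the left, gain double-bond character in the benzene ring; C5-C1 and C8-C3, drawn double on the left, are bonds of that ring on the right. The changed group sits on C5 on both sides. C5 is an end of neither broken bond: it stands next to C7, an end of C7-C4, and two bonds from C9, through C1. It is an end of the ring bonds C5-C1 and C7-C5.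

A reaction energy is, for both members, the difference between the separate, relaxed molecules of the two sides, left-hand side subtracted from right-hand side; reactants and products keep their gas-phase structures, and the solvent model is applied to these in a single-point calculation; which member has the lower, that is the more negative, reaction energy is said only for differences above 1.0 kcal/mol; only the medium changes; the reaction energies stay electronic and at B3LYP-D3(BJ)/def2-SVP. The methylthio member has a reaction energy of -48.0 kcal/mol in the gas phase, the 4-nitrophenyl member one of -47.2 kcal/mol: a difference of 0.8 kcal/mol, too close to call. In a conductor-like polarizable continuum model of toluene, -46.7 kcal/mol is computed as the reaction energy of the methylthio member, -45.6 kcal/mol as that of the 4-nitrophenyl member: the methylthio member is lower in reaction energy by 1.1 kcal/mol. The difference, the 4-nitrophenyl member's reaction energy less the methylthio member's, is itself a reaction energy: that of a formal exchange, the 4-nitrophenyl member's reaction run forwards and the methylthio member's run backwards. Between the gas phase and the conductor-like model of toluene the shifts in reaction energy are +1.3 kcal/mol for the methylthio member, +1.6 kcal/mol for the 4-nitrophenyl member; the difference reads +0.8 kcal/mol in the gas phase and +1.1 kcal/mol in the conductor-like model of toluene and so changes by 0.3 kcal/mol. For this class the count runs over 326 pairs, which draw on 245 reactions: the median shift of a reaction energy is 1.6 kcal/mol in size, the median change of a difference 0.1 kcal/mol; eight in ten differences change by 0.3 kcal/mol or less; for the 247 pairs that can be ranked in the gas phase, the ranking in the conductor-like model of toluene is the same in 239, reversed in none and too close to call in 8; this pair was itself counted. Given a further pair from this class, take the difference as it stands in the gas phase and use that value in the conductor-like model of toluene: eight pairs out of ten stay within 0.3 kcal/mol; the ranking is kept in 239 of 247 ranked pairs; for a single reaction energy the median shift is 1.6 kcal/mol, two times the difference's 0.1 kcal/mol or more; the 0.3 kcal/mol reflects how the differences scatter, not how accurate the continuum model is. This pair's own difference changes by 0.3 kcal/mol between the two settings, within the rule's 0.3 kcal/mol; and a ranking is possible in the conductor-like model of toluene (the methylthio member lower) but not in the gas phase.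

How often such an estimate holds was counted on some computed cases of the class; for further cases it may hold less often.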